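`COC(=O)[c:1]1c(=O)o[cH:2][cH:5][cH:6]1.c1coc([CH:4]=[CH2:8])c1`

Two bonds have to be made, C1-C8 and C2-C4, and none has to be broken, in the reaction `COC(=O)[c:1]1c(=O)o[cH:2][cH:5][cH:6]1.c1coc([CH:4]=[CH2:8])c1>>COC(=O)[C@@:1]12C(=O)O[C@@H:2]([CH:5]=[CH:6]1)[C@H:4](c1ccco1)[CH2:8]2`. The step drawn here, read from left to right, is a Diels-Alder reaction of a 2-pyrone with an alkene. The pyrone `COC(=O)[c:1]1[cH:6][cH:5][cH:2]oc1=O` is a six-membered ring of five carbons and one oxygen: the ring oxygen stands between the lactone carbonyl carbon and C2, and the ring runs on from C2 through C5 and C6 to C1, the neighbour of the carbonyl carbon. C1 bears a methyl ester group, while C2, C5 and C6 each bear one hydrogen. The alkene `[CH2:8]=[CH:4]c1ccco1` is a vinyl group on a furan ring: C4, the inner vinyl carbon, bears one hydrogen and is joined to the furan carbon next to the furan oxygen, and C8 is the methylene end. C1-C6, C5-C2 and C8-C4 each drop to a single bond, and C6-C5 rises to a double bond. The product `COC(=O)[C@:1]12[CH:6]=[CH:5][C@H:2](OC1=O)[C@H:4](c1ccco1)[CH2:8]2` is a bridged lactone with a new six-membered carbocycle made up of C1, C6, C5, C2, C4 and C8. C1 is now a quaternary carbon carrying the ester group, C2 carries the ring oxygen and a hydrogen, and the furan ring stands on C4. Both barriers are electronic energies in the gas phase, counted from the separated molecules, on geometries from B3LYP-D3(BJ)/def2-SVP. This step's barrier is 15.7 kcal/mol at B3LYP-D3(BJ)/def2-SVP and 19.7 kcal/mol at ωB97M-V/def2-TZVP: it moves by +4.0 kcal/mol. Among the 180 steps of its class computed alike the median move is +4.7 kcal/mol; between +3.9 kcal/mol and +6.2 kcal/mol lie eight of ten: this step lies inside that span. Take the barrier at B3LYP-D3(BJ)/def2-SVP of a next step computed alike and add the median of its class; the barrier at ωB97M-V/def2-TZVP should lie within 1.5 kcal/mol of that: it held in eight of ten or more of these steps. Taken as it is, this step's barrier at B3LYP-D3(BJ)/def2-SVP misses the one at ωB97M-V/def2-TZVP by 4.0 kcal/mol; with the median added the sum reads 20.4 kcal/mol and misses by 0.7 kcal/mol: within the allowance. This step belongs to the 180 steps counted.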